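Which bonds must be made and broken in `[N-:4]=[N+:5]=[O:6].CC[C:8]#[C:7]C(=O)OC>>CC[c:8]1[o:6][n:5][n:4][c:7]1C(=O)OC`, and what sits at the atoms that react?

As drawn, from left to right, this step is a 1,3-dipolar cycloaddition of nitrous oxide to an alkyne.

O6-C8 and N4-C7 are the two bonds to be made, and neither exists on the left-hand side. No bond has to break outright. The left-hand side holds two molecules. The first, `[N-:4]=[N+:5]=[O:6]`, is nitrous oxide, an open chain of three atoms with N5 in the middle, a formal positive charge on N5 and a formal negative charge on the end atom N4; O6 is the other end atom. The second, `CC[C:8]#[C:7]C(=O)OC`, is an open-chain alkyne and a methyl ester, in which C8-C7 is the triple bond. C8 carries an ethyl group, and C7 carries the methyl ester group through its carbonyl carbon. The right-hand side holds one molecule, `CC[c:8]1[o:6][n:5][n:4][c:7]1C(=O)OC`, with a five-membered ring made of O6, N5, N4, C7 and C8, and it is drawn with no formal charge on any atom. Both new bonds start from the end atoms of the three-atom chain, and N5 takes part in neither. The ethyl-bearing carbon C8 is the one bonded to O6, and the ester-bearing carbon C7 is the one bonded to N4.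

The level is B3LYP-D3(BJ)/def2-SVP in the gas phase, for geometries and harmonic frequencies too; throughout this class two molecules become one; the two reaction energies told here are taken between the separate, relaxed molecules of the two sides, as the product side's energy less the reactant side's. This step has an electronic reaction energy of -49.5 kcal/mol; with zero-point energy it stands at -46.4 kcal/mol: a correction of +3.1 kcal/mol. The correction is a change in zero-point energy, the energy that every vibration keeps even at absolute zero: where two molecules join, part of their translation and rotation turns into new vibrations, which add to the product side's zero-point energy. Leaving the class aside and counting all 22,029 computed steps in which two molecules become one, none larger than 28 non-hydrogen atoms, the corrections have their median at +4.5 kcal/mol; +3.4 kcal/mol to +5.6 kcal/mol holds four in five; without a class to go by, the estimate is the electronic reaction energy plus 4.5 kcal/mol, give or take 1.1 kcal/mol. That count is mostly of cycloadditions, though, and a whole class of any kind can lie outside its margin. For the 56 steps counted in this class alone the correction has a median of +3.5 kcal/mol and spans +3.2 kcal/mol to +3.9 kcal/mol in four cases of five; this step lies under that range. To estimate the reaction energy with zero-point energy of a further step of this class, add 3.5 kcal/mol to its electronic reaction energy and allow 0.4 kcal/mol, that range's farthest reach from its median; the two margins come from how far the corrections scatter; the error of the level itself is in neither. The coarser rule, worked on this step, gives -45.0 kcal/mol where the calculation has -46.4 kcal/mol: 1.4 kcal/mol apart, outside the coarser rule's margin of 1.1 kcal/mol. By the class's median, -49.5 kcal/mol plus 3.5 kcal/mol, the estimate for this step is -46.0 kcal/mol: a gap of 0.4 kcal/mol to the computed -46.4 kcal/mol, inside the class's margin of 0.4 kcal/mol; the nearer estimate is the class's; a step beyond the end of the class's range that lies nearer the median can still lie inside the class's margin, which is that range's longer side.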